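Student: For the reaction `s1cc(cc1)-c1cnn2c1[n:1]cc(c2)C1CCCCC1.C(=O)([CH2:9][Cl:3])NC>>c1(c[n+:1](c2c(cnn2c1)-c1ccsc1)[CH2:9]C(NC)=O)C1CCCCC1.[Cl-:3]`, what does this step look like, and how high is its barrier?

Tutor: Begin with what the drawing shows. The substrate has a five-membered ring fused to a six-membered ring. The thiophene ring stands on the five-membered ring, and the cyclohexyl group stands on the six-membered ring. The ring holding N1 is the one bearing the cyclohexyl group. One neighbour of N1 is a ring carbon carrying hydrogen, and the cyclohexyl-bearing carbon lies next to that one. The other neighbour of N1 is the fusion carbon, which is bonded to the carbon bearing the thiophene ring. In the chloroacetamide, C9 is a methylene group between Cl3 and the carbonyl carbon of the methylamide group.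

Now compare the two sides. N1-C9 forms and C9-Cl3 breaks. In the product, N1 carries a positive formal charge, and chloride stands apart with a negative one.

The step is a displacement of halide from an alkyl halide by a pyridine-type nitrogen.

What does the transition state look like? How long are the two bonds there? The optimised structure shows N1-C9 measuring 1.92 Å and C9-Cl3 at 2.40 Å in the transition state. For scale, the calculation also has C9-Cl3 of length 1.78 Å in the path's first minimum and an N1-C9 distance of 1.47 Å at the product end.

Lengths are one measure, and a second one helps: here, GFN2-xTB yielded charges and Wiberg bond orders. How much bonding does each of the two bonds carry in that structure? The computation yields a bond order of 0.42 for N1-C9 in the transition state and a bond order of 0.43 for C9-Cl3.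

At what angle do the three reacting atoms stand? The geometry shows an angle N1-C9-Cl3 of 173° at the saddle.

Which partner gives electrons? The substrate has given up charge at the saddle point, and the chloroacetamide has taken up charge at the transition state.

That leaves your second question: how high is the barrier?

The neural network potential OrbMol v2 supplied both geometries and energies.

On that height, the measure is gas-phase free energy (1 atm, 298 K, Grimme's treatment of low modes), from the partners' complex, unless said otherwise. For this step, the calculation yields a barrier that comes to 38.9 kcal/mol. A single starting conformer lies behind the barrier. The potential was fitted to ωB97M-V with def2-TZVPD.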